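How high is the barrier of this step, and how far apart are the two reacting carbons at the transition state: `CN=[S@@]1(=O)C[C@@](C)(c2c(F)ccc(N(C[CH:6]=[CH2:1])C(=O)c3ccc(Cl)cn3)[c:3]2)N=C(N)C1(C)C>>CN=[S@@]1(=O)C[C@@](C)(c2c(F)ccc3[c:3]2[C@@H:6]([CH2:1])CN3C(=O)c2ccc(Cl)cn2)N=C(N)C1(C)C`?

Begin with what sits on the reacting atoms. C3 is a benzene ring carbon drawn with an open valence. One neighbour in the ring bears the amide nitrogen, and the other bears the quaternary carbon of the sulfur-containing ring. That amide nitrogen also carries the chloropyridine carbonyl group and the allyl group. C6 is the internal alkene carbon of the allyl group, and C1 is its terminal methylene carbon. C6-C3 forms, and C1-C6 becomes single.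

The drawing shows a closure of a five-membered ring by an aryl radical onto an allyl group.

From the structures one would expect an aryl radical to be very reactive. The forecaster reasoned that its unpaired electron would sit in an in-plane orbital with strong sigma character. It reasoned that turning the alkene pi bond into a carbon-carbon sigma bond should be strongly exothermic. The transition state should therefore be early, with a long forming bond and little distortion of the alkene. The forecaster thought that the tether of three atoms should place C6 well for attack. It judged that the groups around C3 should change the barrier only slightly.

Now for the transition state itself. The computation shows C6-C3 at 2.25 Å at the saddle, beside C1-C6 at 1.35 Å in the transition structure. The forecast of 2.28 Å for C6-C3 proved 0.03 Å too long. For comparison, the alkene of the reactant has C1-C6 at 1.32 Å at the path's start. The new ring carries C6-C3 at 1.54 Å in the path's last minimum, with C1-C6 measuring 1.49 Å at the path's end.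

That leaves the energies. Gas-phase electronic energy is meant, counted from the starting minimum. Both energies and geometries rest on the neural network potential OrbMol v2. This step has a barrier that comes to 3.7 kcal/mol. The blind guess of 6.5 kcal/mol for the barrier ended up 2.8 kcal/mol too high. Overall, the ring closure comes with a reaction energy of -28.5 kcal/mol from one end of the path to the other. One starting conformer lies behind the barrier. The potential imitates ωB97M-V with def2-TZVPD.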